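`C[C:3](N)([CH:5]=O)[CH:9]1C[C:2]1(C)N`

The forecaster pictured the formyl carbon C5 bridging C3 and C2 over an opening three-membered ring. The structures themselves say this much. The reactant is `C[C:3](N)([CH:5]=O)[CH:9]1C[C:2]1(C)N`, in which C9 and C2 are two corners of a cyclopropane. C2 carries a methyl group and an amino group. C9 is bonded outside the ring to C3, and C3 in turn carries a methyl group, an amino group and the formyl carbon C5. The product is `C/[C:3](N)=[CH:9]\C[C:2](C)(N)[CH:5]=O`, an open chain. Between the two drawings C2-C9 breaks, C3-C5 breaks and C2-C5 forms, and C3-C9 rises to a double bond. The four reacting carbons C2, C5, C3 and C9 make up a ring of four atoms at the transition state.

The forecaster reasoned that C3 would take on cationic character as its bond to the formyl carbon weakens, and that the nitrogen lone pair on C3 would offset this by donation. It reasoned that the amino group on C2 could take up the charge developing there as the ring bond opens. The carbonyl group was expected to spread out whatever anionic character the migrating carbon might carry, so the formyl group should migrate readily. The forecaster judged a four-centred shift joined to a ring opening to be a demanding geometry, and it expected no relief for separated charge without a solvent. The barrier guessed from these opposing arguments should therefore be neither small nor extreme. The forecaster argued that bond breaking and bond making would be balanced and that the product would be the favoured side, so the transition state should be central. The breaking ring bond and the forming bond to the formyl carbon were expected to be stretched to comparable lengths.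

The geometry of the saddle point comes first. The calculation gives lengths of 2.02 Å for C2-C9 and 1.73 Å for C3-C5 and 2.00 Å for C2-C5 at the transition state. Among these lengths, C2-C9 at the transition state, 2.02 Å, is longer than C3-C5, 1.73 Å, and C2-C5 at the transition state, 2.00 Å, is longer than C3-C5, 1.73 Å. How much bonding is left at such distances is a question for bond orders, and here bond orders are Wiberg bond orders in the IAO basis and charges are IAO charges, at B3LYP-D3(BJ)/def2-SVP on the data set's geometries. For the ring bond the calculation gives a C2-C9 bond order of 0.26 at the transition state, and for the bond that releases the formyl group a C3-C5 bond order of 0.65. The new bond shows a C2-C5 bond order of 0.51, and the fourth changing bond shows a C3-C9 bond order of 1.16. Expressed as shares of each bond's change: C2-C9 has made 73% of its change in bond order, C3-C5 has made 31% of its change in bond order, and C2-C5 has made 54% of its change in bond order. On the two breaking bonds: at the transition state, C3-C5 is less advanced than C2-C9. On average the three forming and breaking bonds stand at 53% of their change in bond order at the transition state. The question of charge on the four carbons is answered by a charge of 0.08 e on C3 and a charge of 0.19 e on C5, beside a charge of 0.07 e on C2 and a charge of 0.04 e on C9.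

The remaining question is how high the saddle point stands; energies are given in electronic energy at B3LYP-D3/TZVP in the gas phase, unless something else is named, and a barrier is counted from the reactant as the data set optimised it on its own. The RGD1 data set reports no path followed from this saddle point at a DFT level; it assigned the saddle point to this reaction with a trained classifier; the energies, at B3LYP-D3/TZVP, are the set's own, and the bond orders and charges are ours, at B3LYP-D3(BJ)/def2-SVP on the set's geometries. The data set lists this step in the opposite direction: the side told here as the reactant is the one that it lists as the product, and the barrier told here is counted from the data set's own energies of the saddle point and of that side. For the rearrangement the calculation gives a barrier of 59.7 kcal/mol in electronic energy at B3LYP-D3/TZVP in the gas phase (above the reactant as the data set optimised it on its own). Between the two sides it gives a reaction energy of -16.7 kcal/mol in electronic energy at B3LYP-D3/TZVP in the gas phase (between the molecules of the two sides, each as the data set optimised it on its own). For the way back it gives a 76.4 kcal/mol reverse barrier in electronic energy at B3LYP-D3/TZVP in the gas phase (above the product as the data set optimised it on its own).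

The verdicts can now be taken item by item. On the ring bond: the blind forecast of 2.00 Å for C2-C9 at the transition state came out 0.02 Å too short, which counts as a hit. On the new bond to the formyl carbon: the forecast of 2.10 Å for C2-C5 came out 0.10 Å too long, which counts as a hit. On the position of the saddle point: the blind forecast that the transition state would be central holds: the transition state is central. On the barrier: the blind forecast of 33.0 kcal/mol for the barrier in electronic energy at B3LYP-D3/TZVP in the gas phase (above the reactant as the data set optimised it on its own) came out 26.7 kcal/mol too low.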